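Two bonds have to break in `CC1(C)C[C@H:8]2[N:2]=[N:5][C@@H:6]1[CH:9]=[N:1]2>>CC1(C)C[CH:8]=[N:1][CH:9]=[CH:6]1.[N:5]#[N:2]`: C6-N5 and N2-C8. As drawn, from left to right, this step is a retro-Diels-Alder loss of dinitrogen from the bicyclic adduct of an azine and an alkene. The reactant `CC1(C)C[C@H:8]2[N:2]=[N:5][C@@H:6]1[CH:9]=[N:1]2` is a bicycle in which every ring has six members. Its bridgeheads are C8 and C6, and each of them carries one hydrogen atom. Three two-atom bridges join these bridgeheads. One is the azo unit, with N2 on C8, N5 on C6 and a double bond between the two nitrogen atoms. One is the imine unit, with N1 on C8, C9 on C6 and a double bond between N1 and C9; C9 carries one hydrogen atom and N1 carries none. The third bridge is a methylene group on C8, linked to a carbon with two methyl groups on C6. Loss of the azo bridge gives `CC1(C)[CH:6]=[CH:9][N:1]=[CH:8]C1` and `[N:5]#[N:2]`. The ring product is a single six-membered ring holding one nitrogen atom. In it, C6-C9 rises to a double bond, C8-N1 rises to a double bond, and N1-C9 drops to a single bond. Dinitrogen holds N5-N2 as a triple bond. No atom pair that is unbonded on the left is bonded on the right. Both levels are run on one set of geometries, from B3LYP-D3(BJ)/def2-SVP; by reaction energy is meant the difference between the separate, relaxed molecules of the two sides; the energies are electronic, in the gas phase. For this step the calculation gives a reaction energy of -35.9 kcal/mol at B3LYP/def2-SVP and of -30.6 kcal/mol at B3LYP-D3(BJ)/def2-SVP; the shift is +5.3 kcal/mol. For this class (538 counted steps), shifts run from +4.8 kcal/mol to +5.9 kcal/mol in eight cases of ten, with a median of +5.4 kcal/mol; among those counted, this step lies inside that span. As to a further step of the class, add 5.4 kcal/mol to its reaction energy at B3LYP/def2-SVP to estimate the one at B3LYP-D3(BJ)/def2-SVP, usually to within 0.6 kcal/mol, that span's farthest reach from its median; it is the shift's spread that the margin measures: how near either level comes to the true value is another matter. On this step: -35.9 kcal/mol plus 5.4 kcal/mol gives -30.5 kcal/mol, where B3LYP-D3(BJ)/def2-SVP gives -30.6 kcal/mol, 0.1 kcal/mol away, inside the margin.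

How often such an estimate holds was counted on some computed cases of the class; for further cases it may hold less often.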